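Bonds to account for in `C[Se:3]c1ccncc1.C[C:2](=[O:8])[O:4][OH:9]>>C[Se@@:3](c1ccncc1)=[O:9].C[C:2]([OH:8])=[O:4]`: Se3-O9 forms, H9-O8 forms, O9-H9 breaks, O9-O4 breaks. That makes four bonds in one step, two made and two broken. The step drawn here, read from left to right, is an oxidation of a selenide to the selenoxide by a peracid. Partner A is `C[Se:3]c1ccncc1`, which bears Se3, and partner B is `C[C:2](=[O:8])[O:4][OH:9]`, which bears C2, O4, H9, O8 and O9.

Note to self on the neighbours. Se3 carries a methyl group and a pyridine ring, joined through a ring carbon. On the other molecule, O9 is bonded to O4 and H9, O4 links the peroxide unit to C2, and C2 carries a methyl group and the doubly bonded O8. So O9 is the atom that moves to selenium, leaving both of its old bonds, and H9 has to cross from O9 to O8. Comparing the two sides of the drawing, the carbonyl changes places as well: O4-C2 rises to a double bond and C2-O8 drops to a single bond.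

Convention for everything below: the charges are IAO charges and the bond orders are of Wiberg's kind, in the IAO basis, at B3LYP-D3(BJ)/def2-SVP.

Open questions. Which partner gives electrons? How far has each of the four bonds come at the saddle point? Does H9 travel in the same stretch of the path as the oxygen, or is there an intermediate in between? How high is the climb, and where does the step end?

Electrons, then, starting from the frontier orbitals: the gap from the HOMO of partner A to the LUMO of partner B at B3LYP-D3(BJ)/def2-SVP, 5.7 eV, is smaller than the gap from the HOMO of partner B to the LUMO of partner A at B3LYP-D3(BJ)/def2-SVP, 7.0 eV. The charges to compare on the selenium atom are 0.22 e on Se3 at the reactant end of the path and 0.48 e on Se3 at the transition state. For the peroxide unit, the same comparison gives -0.16 e on O4 at the reactant end of the path and -0.33 e on O4 at the transition state.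

Now the saddle point itself. The optimised structure has lengths of 2.27 Å for Se3-O9 and 1.69 Å for H9-O8 and 1.00 Å for O9-H9 and 1.80 Å for O9-O4. Against that stand the ends of the path: O9-O4 measuring 1.43 Å at the reactant end of the path for the peroxide link and Se3-O9 measuring 1.67 Å at the product end of the path for the new selenium-oxygen bond.

In terms of bond order, Se3-O9 has covered 37% of the way to its product bond order at the transition state, and O9-O4 has covered 45% of the way to its product bond order. For the two bonds at H9, H9-O8 has covered 9% of the way to its product bond order, and O9-H9 has covered 7% of the way to its product bond order. Along the path H9-O8 and O9-H9 change together. Setting the hydrogen against the heavy atoms, along the path O9-H9 lags behind O9-O4, and along the path H9-O8 lags behind Se3-O9. Over the whole step, on average the four forming and breaking bonds stand at 25% of their change in bond order at the transition state. The saddle point is early, and the path has a single stage.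

Only now the height. Unless something else is named, an energy here is a free energy (low modes after Grimme, 1 atm) at ωB97M-V/def2-TZVP on geometries from B3LYP-D3(BJ)/def2-SVP in the gas phase, and a barrier is counted from the complex of the two partners. The calculation gives a barrier of 21.6 kcal/mol at ωB97M-V/def2-TZVP//B3LYP-D3(BJ)/def2-SVP in the gas phase, in free energy (low modes after Grimme, 1 atm), above the complex of the two partners. The step closes, in the calculation, with a reaction energy of -36.7 kcal/mol at ωB97M-V/def2-TZVP//B3LYP-D3(BJ)/def2-SVP in the gas phase, in free energy (low modes after Grimme, 1 atm), between the minima at the two ends of the path.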